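Before any bond is discussed, the names must be fixed: partner A is `CC(=O)[C:4]#[N+:8][O-:5]`, which bears C4, O5 and N8, and partner B is `[CH2:7]=[CH:1]C(=O)OC`, which bears C1 and C7. What do the frontier orbitals look like? On one side the calculation places the HOMO of partner A at -7.6 eV at B3LYP-D3(BJ)/def2-SVP and the LUMO of partner A at -2.3 eV at B3LYP-D3(BJ)/def2-SVP. On the other side stand the HOMO of partner B at -7.6 eV at B3LYP-D3(BJ)/def2-SVP and the LUMO of partner B at -1.4 eV at B3LYP-D3(BJ)/def2-SVP. Which pairing of filled and empty orbital lies closer? Here the gap from the HOMO of partner A to the LUMO of partner B at B3LYP-D3(BJ)/def2-SVP, 6.2 eV, is larger than the gap from the HOMO of partner B to the LUMO of partner A at B3LYP-D3(BJ)/def2-SVP, 5.3 eV. Does electron density actually move from one molecule to the other at the saddle point? To speak of charge at all, a definition is needed: by bond order is meant the Wiberg bond order in the IAO basis, by charge the IAO charge, at B3LYP-D3(BJ)/def2-SVP. With that settled, the optimised saddle point carries a net charge of -0.01 e on partner A at the transition state and a net charge of 0.01 e on partner B at the transition state.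

Now the drawn structures. C4 bears an acetyl group and is triply bonded to N8, which holds O5. C1 bears the methyl ester group, and C7 is the methylene end of the alkene. In the product C4-C7 is a new bond and O5-C1 is a new bond, so a ring of five atoms closes. Are the two new contacts equally long when the energy peaks? The saddle point shows lengths of 2.16 Å for C4-C7 and 2.57 Å for O5-C1 at the transition state. What do those distances mean in terms of bonding? In bond order, the bond order of C4-C7 at the transition state, 0.28, is larger than that of O5-C1, 0.14. How does the sequence run along the whole path? The calculation finds that along the path O5-C1 lags behind C4-C7, and the path has a single stage. Where between the two ends does the saddle point sit? By the computed progress, on average the two forming bonds stand at 22% of their change in bond order at the transition state, and this is an early transition state.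

Only now does the height matter, and a convention has to be stated: barriers are counted from the complex of the two partners; unless something else is named they are given in electronic energy, in the gas phase, at ωB97M-V/def2-TZVP//B3LYP-D3(BJ)/def2-SVP. How much does the answer depend on the method chosen? Across the methods tried, the barrier in electronic energy above the complex of the two partners in the gas phase, always with the saddle point and the minima on both sides as optimised at B3LYP-D3(BJ)/def2-SVP, comes to 12.7 kcal/mol at B3LYP-D3(BJ)/def2-SVP, 12.6 kcal/mol at B3LYP/6-31G(d), 11.0 kcal/mol at B3LYP-D3(BJ)/6-31G(d), 15.6 kcal/mol at M06-2X/6-311+G(d,p) and 14.9 kcal/mol at ωB97M-V/def2-TZVP. Where does the step end? The ring closure comes with a -43.7 kcal/mol reaction energy in electronic energy between the minima at the two ends of the path at ωB97M-V/def2-TZVP//B3LYP-D3(BJ)/def2-SVP in the gas phase.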